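`C[N:5]1[C:4](=O)[CH2:3][C@@:9]1(C)c1ccncc1`

The four-membered ring of the starting molecule contains N5, C4, C3 and C9. N5 carries a methyl group and is bonded to C4, the carbonyl carbon. C3 is a methylene carbon between C4 and C9, and C9 carries a methyl group and a pyridine ring in addition to its bonds to C3 and N5. The step as drawn is `C[N:5]1[C:4](=O)[CH2:3][C@@:9]1(C)c1ccncc1>>C[N:5]=[C:4]=O.C[C:9](c1ccncc1)=[CH2:3]`. The step drawn here, read from left to right, is a [2+2] cycloreversion of a beta-lactam to an alkene and an isocyanate. The bonds C3-C4 and C9-N5 break. Both lie in the ring, so it opens into two molecules. C3-C9 rises to a double bond in the alkene, and N5-C4 rises to a double bond in the isocyanate. The saddle point and the minima on both sides were optimised at B3LYP-D3(BJ)/def2-SVP, and every other level named below is a single point on those structures. How high is the barrier at each level? And what separates the two sides of the equation at each level?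

Unless something else is named, an energy here is an electronic energy at B3LYP-D3(BJ)/def2-SVP in the gas phase and a barrier is counted from the reactant at its lowest located minimum. On the optimised structures, the step has a 47.9 kcal/mol barrier in electronic energy above the reactant at its lowest located minimum at B3LYP-D3(BJ)/def2-SVP in the gas phase. The single point that keeps the functional and changes the basis set gives a 43.8 kcal/mol barrier in electronic energy above the reactant at its lowest located minimum at B3LYP-D3(BJ)/def2-TZVP//B3LYP-D3(BJ)/def2-SVP in the gas phase. The single point that keeps the basis set and changes the functional gives a 58.8 kcal/mol barrier in electronic energy above the reactant at its lowest located minimum at ωB97X-D/def2-SVP//B3LYP-D3(BJ)/def2-SVP in the gas phase.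

Now the two sides of the equation. For the optimised structures, the calculation has a reaction energy that comes to 17.8 kcal/mol in electronic energy between the separate, relaxed molecules of the two sides at B3LYP-D3(BJ)/def2-SVP in the gas phase. The single point with the changed basis set gives a reaction energy that comes to 11.0 kcal/mol in electronic energy between the separate, relaxed molecules of the two sides at B3LYP-D3(BJ)/def2-TZVP//B3LYP-D3(BJ)/def2-SVP in the gas phase. The single point with the changed functional gives a reaction energy that comes to 24.7 kcal/mol in electronic energy between the separate, relaxed molecules of the two sides at ωB97X-D/def2-SVP//B3LYP-D3(BJ)/def2-SVP in the gas phase.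

How far apart do the barriers stand? For the changed basis set, going from B3LYP-D3(BJ)/def2-SVP to B3LYP-D3(BJ)/def2-TZVP//B3LYP-D3(BJ)/def2-SVP, in electronic energy in the gas phase, lowers the barrier, counted from the reactant at its lowest located minimum, by 4.1 kcal/mol. For the changed functional, going from B3LYP-D3(BJ)/def2-SVP to ωB97X-D/def2-SVP//B3LYP-D3(BJ)/def2-SVP, in electronic energy in the gas phase, raises the barrier, counted from the reactant at its lowest located minimum, by 10.9 kcal/mol. Outside that comparison, ωB97M-V/def2-TZVP, which benchmarks usually find more accurate, gives this step a barrier of 53.5 kcal/mol on the same geometries. For steps of this kind ωB97M-V/def2-TZVP puts the reaction energy about 7 kcal/mol higher than B3LYP-D3(BJ)/def2-TZVP does, which would make it about +18 kcal/mol for this step.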